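`C=C[N:4]=[N+:2]=[N-:6].C[C:8](C)=[CH2:7]`

Two new bonds to make: N4-C8 forms and N6-C7 forms, both in the same step. No bond breaks outright. N4-N2 drops to a single bond, C8-C7 drops to a single bond, and N2-N6 is drawn as a double bond on both sides of the arrow. Whole reaction, with labels: `C=C[N:4]=[N+:2]=[N-:6].C[C:8](C)=[CH2:7]>>C=C[N:4]1[N:2]=[N:6][CH2:7][C:8]1(C)C`.

Now the two molecules. One is vinyl azide, `C=C[N:4]=[N+:2]=[N-:6]`: a chain of three nitrogens, N4, N2 and N6, with a vinyl group on N4. N2, in the middle, carries the formal plus charge. N6, at the open end of the chain, carries the formal minus charge and has no substituent. The other molecule is isobutene, `C[C:8](C)=[CH2:7]`, a carbon-carbon double bond with two different ends. C8 carries two methyl groups; C7 is a methylene end with two hydrogens and no other group. As drawn, the substituted nitrogen goes to the substituted carbon, and the two unsubstituted ends, N6 and C7, meet. At the transition state the reacting atoms form a ring of five atoms.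

The product is `C=C[N:4]1[N:2]=[N:6][CH2:7][C:8]1(C)C`. Read its ring around: N4, N2, N6, C7, C8, and back to N4. The formal charges are gone. The vinyl group stays on N4, which now has three single bonds: to the vinyl carbon, to N2 and to C8. The vinyl double bond is drawn the same in the product as in the azide. Both methyl groups stay on C8, a ring carbon next to N4 with no hydrogen on it. C7 is the ring methylene between N6 and C8. No hydrogen moves and no atom leaves: the product holds every atom of both molecules.

As drawn, this reaction is a 1,3-dipolar cycloaddition of an azide to an alkene; a card of that class is counted over 47 such reactions that we have computed ourselves, each with a path that joins its two ends; all of them are computed here along the path that bonds the substituted carbon of the alkene to the substituted nitrogen of the azide, and pair an azide with a 1,1-disubstituted alkene. At ωB97M-V/def2-TZVP//B3LYP-D3(BJ)/def2-SVP in the gas phase, all energies are electronic; a barrier counts from the separated molecules. The card's median barrier is 18.1 kcal/mol, and eight of ten of its barriers lie between 16.1 kcal/mol and 21.1 kcal/mol. How far such an estimate carries, the members show: left out in turn and given the median of the others, they are missed by 2.1 kcal/mol on the mean; for 57% of them the estimate lies within two kcal/mol. This reaction's own estimate, made without it, is 18.1 kcal/mol. Calculated, the barrier is 20.9 kcal/mol. That lies inside the span of the card's middle eight tenths. At 2.8 kcal/mol too low, the estimate's miss is larger than the card's mean error of 2.1 kcal/mol. At the saddle point, for N4-C8 eight of ten of the card's reactions have 2.15 Å to 2.27 Å, the card estimates 2.20 Å, and the calculation gives 2.23 Å; for N6-C7 eight of ten of the card's reactions have 1.99 Å to 2.12 Å, the card estimates 2.06 Å, and the calculation gives 2.10 Å. As judged by how far its bonds have changed, the saddle point is early.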